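Which bonds change between the labelled atoms of `O=[C:3]=[C:9](Br)Br.C[C:1]#[CH:6]>>C[C:1]1=[CH:6][C:9](Br)(Br)[C:3]1=O`, and what barrier does this step have in each of two kinds of calculation?

On the left of the arrow, C9 bears two bromine atoms, C3 bears an oxygen atom, C1 bears a methyl group and C6 bears a hydrogen atom. As drawn, from left to right, this step is a [2+2] cycloaddition of a ketene with an alkyne to a cyclobutenone.

In the ketene, C3 stands at the centre of two cumulated double bonds, one to oxygen and one to C9, and carries no other group. C9 is the end carbon of that chain. The alkyne is a chain of three carbon atoms: the methyl carbon, then C1, then C6, with the triple bond between C1 and C6. The two ends of the triple bond differ, and so do the two carbons of the ketene, so two pairings of these four atoms can be drawn. The pairing in this reaction joins the carbon with the two bromine atoms to the end with the hydrogen atom, and the carbon with the oxygen atom to the end with the methyl group. Two bonds form: C9-C6 and C3-C1. C9-C3 drops to a single bond, and C1-C6 drops from a triple to a double bond. The carbon-oxygen double bond is drawn alike on both sides, and every atom of both molecules ends up in the product.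

New in the product is a ring of four carbon atoms. C9 now bears its two bromine atoms and single bonds to C3 and C6; C3 is a ring ketone carbon joined to C1; and C1, with its methyl group, is double-bonded to C6, with its hydrogen atom.

Both barriers are electronic energies in the gas phase, counted from the separated molecules, on geometries from B3LYP-D3(BJ)/def2-SVP. +6.3 kcal/mol: by so much this step's barrier moves from B3LYP-D3(BJ)/def2-SVP, 16.8 kcal/mol, to ωB97M-V/def2-TZVP, 23.1 kcal/mol. Over 70 steps of the class, computed alike, that change has a median of +6.7 kcal/mol; its middle eight tenths run from +5.8 kcal/mol to +8.1 kcal/mol: this step lies inside that span. In eight of ten or more of these steps the class's median, added to the barrier at B3LYP-D3(BJ)/def2-SVP, gave the barrier at ωB97M-V/def2-TZVP to within 1.4 kcal/mol: on a next step of the class computed alike allow for that much. For this step too the sum came within the allowance: 23.5 kcal/mol, 0.4 kcal/mol from its barrier at ωB97M-V/def2-TZVP; with nothing added the two barriers lie 6.3 kcal/mol apart; this step is itself among the 70 steps counted.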